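`O=[N+]([O-])c1cccc([C@@H:6]2[CH2:1][CH:5]=[N:8]2)c1`

A: The drawn reactant has a four-membered ring, and a benzene ring hangs from it, with a nitro group meta to the point of attachment. That aryl group sits on C6, which also holds one hydrogen and is bonded to C1 and N8. C1 is a methylene, and C5 has one hydrogen and a double bond to N8. The step as drawn is `O=[N+]([O-])c1cccc([C@@H:6]2[CH2:1][CH:5]=[N:8]2)c1>>O=[N+]([O-])c1cccc(/[CH:6]=[N:8]/[CH:5]=[CH2:1])c1`.

B: What has to change between those two structures?

A: C1-C6 breaks. C1-C5 rises to a double bond, N8-C6 rises to a double bond, and C5-N8 drops to a single bond. The aryl group stays on C6, and C1 ends up as a terminal methylene.

B: So what do we call it?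

A: The step drawn here, read from left to right, is a four-electron ring opening of a 1-azetine.

B: Start with the one bond that is lost. How long is it along the way?

A: The calculation has a C1-C6 distance of 1.57 Å at the reactant end of the path and a C1-C6 distance of 2.10 Å at the transition state. The bond orders are of Wiberg's kind, in the IAO basis and the charges are IAO charges, at B3LYP-D3(BJ)/def2-SVP.

B: Then how far has each of the four bonds come at the saddle point?

A: The optimised saddle point carries a C1-C6 bond order of 0.57 at the transition state and a C1-C5 bond order of 1.31. On the nitrogen side of the ring it has an N8-C6 bond order of 1.26 and a C5-N8 bond order of 1.63. C1-C6 has made 44% of its change in bond order.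

B: Is the saddle point nearer the closed ring or the open chain? And do the bonds shift in a single sweep or in separate phases?

A: This is a central transition state. Along the path the bonds change in one stage.

B: C6 bears the aryl group, and C1 is the other end of the breaking bond. How does charge sit on those two atoms as they part?

A: The computed values put C1 with a charge of -0.29 e at the reactant end of the path and C1 with a charge of -0.34 e at the transition state. At the aryl-bearing end we find C6 with a charge of 0.01 e at the reactant end of the path and C6 with a charge of 0.03 e at the transition state.

B: Now the energy. How high is the climb to that saddle point?

A: Energies are given in electronic energy at ωB97M-V/def2-TZVP//B3LYP-D3(BJ)/def2-SVP in the gas phase, unless something else is named, and a barrier is counted from the minimum at the reactant end of the path. The calculation gives a barrier in electronic energy above the minimum at the reactant end of the path at ωB97M-V/def2-TZVP//B3LYP-D3(BJ)/def2-SVP in the gas phase that comes to 30.6 kcal/mol.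

B: And where does the open chain end up relative to the ring?

A: The path closes with a reaction energy in electronic energy between the minima at the two ends of the path at ωB97M-V/def2-TZVP//B3LYP-D3(BJ)/def2-SVP in the gas phase that comes to -6.9 kcal/mol.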